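Which bonds change in this step, how large is its barrier, and what margin does it leave for a further step of its class? In `OCC[C:5](=[O:1])[CH2:3][OH:9]>>OCC[C@H:5]([OH:1])[CH:3]=[O:9]`, the carbonyl carbon C5 bears O1 and a two-carbon arm, and next to it stands C3, a methylene carbon that bears the hydroxyl group O9-H9 and two hydrogens, one of them H3. The steps of one class all share one pattern of changing bonds between the same elements; in this step a carbon-hydrogen bond forms, a hydrogen-oxygen bond forms, a carbon-hydrogen bond breaks, a hydrogen-oxygen bond breaks, a carbon-oxygen single bond becomes a double bond and a carbon-oxygen double bond becomes a single bond; the members are steps that start from one molecule, taken from two public data sets and computed anew. The class takes in which changing bonds share an atom and leaves out all else in a structure; in size the members go up to 10 non-hydrogen atoms.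

The reactant is a neutral open-chain ketone of four carbons with two hydroxyl groups: the one on C3, and a second at the end of the arm on C5. The reacting hydrogens start on neighbouring atoms, H3 on C3 and H9 on O9. In the step, C3-H3 breaks and C5-H3 forms. O9-H9 breaks and O1-H9 forms. C3-O9 rises to a double bond, and C5-O1 drops to a single bond. At the saddle point the reacting atoms C5, O1, H9, O9, C3 and H3 form a ring of six atoms. The product `[O:9]=[CH:3][C@@H:5]([OH:1])CCO` is an aldehyde with a new stereocentre: C3 now bears O9 as its carbonyl oxygen and one hydrogen, and C5 bears the former H3, the new hydroxyl group O1-H9, the arm and C3.

One level throughout, B3LYP-D3(BJ)/def2-SVP, geometries and harmonic frequencies included; 298.15 K, an ideal gas at 1 atm; in this class one molecule passes through the saddle point; each barrier is taken from the minimum at the reactant end of the path. From electronic to Gibbs free energy a barrier adds three changes: zero-point energy, thermal enthalpy, and entropy times minus the temperature. -3.2 kcal/mol: that is the correction of this step, whose barrier is 43.8 kcal/mol in electronic energy and 40.6 kcal/mol in free energy. In the 76 steps counted for this class the median correction is -3.2 kcal/mol, four in five from -4.3 kcal/mol to -2.5 kcal/mol; this step's correction lies inside that range. Taking 3.2 kcal/mol off the electronic barrier of each of these steps gave the one in free energy to within 1.1 kcal/mol in at least four cases in five: the margin to keep. Here: 40.6 kcal/mol with the median correction, 40.6 kcal/mol by the calculation: 0.0 kcal/mol apart, inside the margin.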